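`C/[N+:8]([CH2-:6])=[CH:9]/[C:4](C)=O.CO[CH:1]=[CH2:5]>>CO[C@H:1]1[CH2:6][N:8](C)[C@H:9]([C:4](C)=O)[CH2:5]1`

`C/[N+:8]([CH2-:6])=[CH:9]/[C:4](C)=O.C[CH:1]=[CH2:5]>>C[N:8]1[CH2:6][C@@H:1](C)[CH2:5][C@@H:9]1[C:4](C)=O`

The pair shown is made of two reactions of a single class: each time, from left to right as drawn, a 1,3-dipolar cycloaddition of an azomethine ylide to an alkene.

One group is swapped and that's the whole change: C1 of the alkene carries a methoxy group in the methoxy member and a methyl group in the methyl member. Left-hand side, both members: two separate molecules. One is the azomethine ylide, identical in the two, with the atoms C6, N8 and C9 in a row. C6 is a methylene end with a formal minus charge; N8 bears a methyl group and a formal plus charge and is double-bonded to C9; C9 carries an acetyl group through C4. The other molecule is the alkene, with C1 double-bonded to the terminal methylene carbon C5. Right-hand side: one molecule, a saturated five-membered ring made of C1, C6, N8, C9 and C5, with no formal charges. New on the right: C9-C5 forms and C6-C1 forms. Gone: the alkene double bond, as C5-C1 drops to a single bond, and the double bond at N8, which leaves a neutral ring nitrogen. Note for later: the changed group sits directly on an atom whose bonds change, on both sides. On the left that atom is the alkene carbon C1, on the right the ring carbon C1, bonded to C6 and C5.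

One definition serves both members: right-hand side less left-hand side, taken between the separate, relaxed molecules of the two sides; two reaction energies within 1.0 kcal/mol of each other are too close to call; otherwise the more negative one is named as the lower; neither the kind of energy nor the medium changes: each number is an electronic reaction energy in the gas phase; structures are not part of the comparison: reactants and products are those optimised at B3LYP-D3(BJ)/def2-SVP for both levels.

The methoxy member has a reaction energy of -45.5 kcal/mol at B3LYP-D3(BJ)/def2-SVP, the methyl member one of -50.9 kcal/mol; the two differ by 5.4 kcal/mol, with the methyl member the lower.

Taken at ωB97M-V/def2-TZVP, the reaction energy is -51.6 kcal/mol in the methoxy member's case and -56.8 kcal/mol in the methyl member's; the difference comes to 5.2 kcal/mol, and the lower value belongs to the methyl member.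

Run the methyl member's reaction forwards and the methoxy member's backwards, on paper: the energy of that exchange is the methyl member's reaction energy less the methoxy member's.

The shifts from B3LYP-D3(BJ)/def2-SVP to ωB97M-V/def2-TZVP are -6.1 kcal/mol (the methoxy member) and -5.9 kcal/mol (the methyl member); with its sign, the difference is -5.4 kcal/mol before and -5.2 kcal/mol after the change, 0.2 kcal/mol apart.

The count for this class covers 603 pairs built from 487 reactions: this change of level shifts a reaction energy by 6.5 kcal/mol and the difference within a pair by 0.8 kcal/mol, median sizes; in eight pairs out of ten the difference changes by at most 1.4 kcal/mol; of 488 pairs with a lower member at B3LYP-D3(BJ)/def2-SVP, that member is still the lower at ωB97M-V/def2-TZVP in 442, the other one in 2, and the call is too close in 44; this pair is one of the pairs counted for the class.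

Given a further pair from this class, carry the difference at B3LYP-D3(BJ)/def2-SVP over unchanged; eight times out of ten the difference at ωB97M-V/def2-TZVP lies within 1.4 kcal/mol of that; the ranking is kept in 442 of 488 ranked pairs; single reaction energies are shifted at least twice as much, 6.5 kcal/mol against 0.8 kcal/mol in the median; what is measured is the change of level, not the error of either level.

For this pair the rule is off by 0.2 kcal/mol, a miss within the 1.4 kcal/mol that covers eight pairs in ten; at B3LYP-D3(BJ)/def2-SVP as at ωB97M-V/def2-TZVP, the lower reaction energy belongs to the methyl member.

How often such an estimate holds was counted on some computed cases of the class; for further cases it may hold less often.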